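Faced with `[BH3-:6][NH3+:3].Fc1cccc([C:5](C(F)(F)F)=[O:2])c1>>[BH2:6][NH2:3].Fc1cccc([C@H:5](C(F)(F)F)[OH:2])c1`, the forecaster thought of one single motion: H6 would leave B6 for C5, and H3 would leave N3 for O2. The step drawn here, read from left to right, is a transfer of two hydrogens from an amine borane to a carbonyl group. Partner A is `[BH3-:6][NH3+:3]`, which bears H3, N3, B6 and H6, and partner B is `[O:2]=[C:5](c1cccc(F)c1)C(F)(F)F`, which bears O2 and C5. In partner A, B6 and N3 are joined, and each bears three hydrogens. In partner B, C5 carries the trifluoromethyl group and a ring with one fluorine on it, and O2 is double-bonded to C5. As drawn, H3-N3 and B6-H6 break, while H3-O2 and H6-C5 form.

How should the two transfers share the work? The forecaster reasoned that the trifluoromethyl group would pull electron density from C5. It thought the ring fluorine would add a further mild pull. The forecaster concluded that hydride delivery to C5 should lead. It argued that the proton transfer to O2 would lag, since O2 should become strongly basic only once the hydride had begun to put negative charge on it. The H6-C5 bond was expected to stand closer to formed than the H3-O2 bond. The forecaster guessed a length for each of the two forming bonds, with the H6-C5 distance the shorter.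

How high should the climb be, and what should the saddle point look like? The forecaster reasoned that transfers of this kind to unactivated carbonyls would be moderately demanding, and that the electron-poor ketone should cut that cost noticeably. The forecaster pictured a central transition state.

Now the climb itself. Barriers are counted from the separated molecules; unless something else is named they are given in electronic energy, in the gas phase, at ωB97M-V/def2-TZVP//B3LYP-D3(BJ)/def2-SVP. The calculation finds a 10.1 kcal/mol barrier in electronic energy above the complex of the two partners at ωB97M-V/def2-TZVP//B3LYP-D3(BJ)/def2-SVP in the gas phase. Next to it stands a 1.8 kcal/mol barrier in electronic energy above the separated molecules at ωB97M-V/def2-TZVP//B3LYP-D3(BJ)/def2-SVP in the gas phase. The blind forecast of 18.0 kcal/mol for the barrier in electronic energy above the separated molecules at ωB97M-V/def2-TZVP//B3LYP-D3(BJ)/def2-SVP in the gas phase was 16.2 kcal/mol too high.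

What do the two molecules pay to reach the saddle point? The price starts with 15.8 kcal/mol of electronic energy to distort partner A into its transition-state shape at B3LYP-D3(BJ)/def2-SVP in the gas phase. It goes on with 14.3 kcal/mol of electronic energy to distort partner B into its transition-state shape at B3LYP-D3(BJ)/def2-SVP in the gas phase. Against both stands an electronic interaction energy of -34.2 kcal/mol between the two distorted partners at the transition state at B3LYP-D3(BJ)/def2-SVP in the gas phase.

What does the whole step yield? The relaxed molecules of both sides give a -27.6 kcal/mol reaction energy in electronic energy between the separate, relaxed molecules of the two sides at ωB97M-V/def2-TZVP//B3LYP-D3(BJ)/def2-SVP in the gas phase.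

What kind of saddle point is this? It carries a single imaginary frequency of 588i cm-1, and along the path the bonds change in one stage. Of the stretching of the four forming and breaking bonds in the imaginary mode, H6-C5 makes up 55%, and of the stretching of the four forming and breaking bonds in the imaginary mode, H3-O2 makes up 20%.

Where do the two arriving hydrogens stand at the saddle point? The optimised structure has H6-C5 measuring 1.43 Å at the transition state. The forecast of 1.45 Å for H6-C5 was 0.02 Å too long, which counts as a hit. The other arrival comes with H3-O2 measuring 1.44 Å. The forecast of 1.60 Å for H3-O2 was 0.16 Å too long.

And the two departing hydrogens? The one on nitrogen shows H3-N3 measuring 1.03 Å at the reactant end of the path, then H3-N3 measuring 1.11 Å at the transition state. The one on boron shows B6-H6 measuring 1.23 Å at the reactant end of the path, then B6-H6 measuring 1.36 Å at the transition state.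

How much charge crosses between the molecules? The bond orders are of Wiberg's kind, in the IAO basis and the charges are IAO charges, at B3LYP-D3(BJ)/def2-SVP. Partner A has given up 0.30 e of charge at the transition state, and partner B has taken up 0.30 e of charge at the transition state.

How far has each bond come? In the forming pair, H3-O2 has covered 25% of the way to its product bond order at the transition state, and H6-C5 has covered 41% of the way to its product bond order. In the breaking pair, H3-N3 has covered 24% of the way to its product bond order, and B6-H6 has covered 45% of the way to its product bond order. On average the four forming and breaking bonds stand at 34% of their change in bond order. The blind forecast that the transition state would be central does not hold: the saddle point is early.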